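Look at what the forecaster had in front of it: the structures, the bonds that change, the level of theory and the medium, and no number of the calculation. You start from the same view, so here is the step as drawn: `COC(=O)[C@]1(Br)C[C@H:3]2[CH:7]=[CH:8][C@@H:4]1[C:5](=O)[O:9]2>>O=[C:5]=[O:9].COC(=O)[C@]1(Br)C[CH:3]=[CH:7][CH:8]=[CH:4]1`.

Read the left side with me. C3 and C4 are the two bridgeheads, and three bridges of two atoms each run between them. One bridge is C7 and C8, joined by a double bond. One is C5 and O9, a carbonyl carbon tied to a ring oxygen. The third is a methylene group on C3 and a quaternary carbon on C4, and that quaternary carbon bears the bromine and the methyl ester group. Now the right side. C5 and O9 have left with the carbonyl oxygen as carbon dioxide, and a six-membered ring remains. Which bonds change? C4-C5 and C3-O9 break. C8-C7 drops to a single bond, C4-C8 and C7-C3 each rise to a double bond, and O9-C5 rises to a double bond.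

The step drawn here, read from left to right, is a retro-Diels-Alder loss of carbon dioxide from the bicyclic adduct of a 2-pyrone and an alkene.

What should this look like to someone holding only these drawings? The forecaster expected one fairly symmetric transition state, with both bonds going at once. The carbon-oxygen bond should be the weaker of the two, and the forecaster mistook that bond's lengthening for what lets C5 take up its linear geometry, which in fact needs C4-C5 to break. The forecaster reasoned that C3-O9 would therefore run ahead and that C4-C5 would trail. The bromine and the ester group were expected to withdraw density and slightly loosen C4-C5. That should bring the two lengths closer without reversing their order. And the height of the barrier? The forecaster judged the loss of carbon dioxide to be a well-behaved thermal process. It reasoned that the conjugated diene and the very stable small molecule would help. The forecaster pictured both bonds stretched beyond their equilibrium lengths yet short of broken, with the diene only partly formed. It concluded that the transition state would sit in the middle of the path.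

Now to the calculation, and to the geometry. The path starts with C4-C5 measuring 1.54 Å at the reactant end of the path, beside C3-O9 measuring 1.45 Å. The structure at the top of the path has a single imaginary frequency of 525i cm-1. What does that mode move? C4-C5 makes up 60% of the stretching of the two breaking bonds in the imaginary mode, and C3-O9 makes up 40% of the stretching of the two breaking bonds in the imaginary mode. Go to its geometry and you find C4-C5 measuring 1.81 Å at the transition state, and the forecast of 2.05 Å for C4-C5 came out 0.24 Å too long. Next to it comes C3-O9 measuring 2.17 Å, and the forecast of 2.15 Å for C3-O9 came out 0.02 Å too short, which counts as a hit.

Lengths are one measure, and bond orders are another. By bond order is meant the Wiberg bond order in the IAO basis, by charge the IAO charge, at B3LYP-D3(BJ)/def2-SVP. What do the two breaking bonds show on this measure? You read C4-C5 with a bond order of 0.58 at the transition state, beside C3-O9 with a bond order of 0.28. C4-C5 has covered 37% of the way to its product bond order, while C3-O9 has covered 69% of the way to its product bond order. The two breaking bonds have made 53% of their change in bond order on average. Taken as a pair, these bonds have a synchronicity of 0.70 at the transition state.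

And the ring? It holds C4-C8 with a bond order of 1.24 at the transition state, C7-C3 with a bond order of 1.40 and C8-C7 with a bond order of 1.49. The leaving fragment has O9-C5 with a bond order of 1.51. What about the charges on that fragment? On O9 you go from -0.34 e on O9 at the reactant end of the path to -0.43 e on O9 at the transition state. On C5 you go from 0.51 e on C5 at the reactant end of the path to 0.52 e on C5 at the transition state.

So where on the path does this structure stand? The blind forecast that the transition state would be central holds: this is a central transition state. Along the path the bonds change in one stage, and along the path C4-C5 lags behind C3-O9.

That leaves the energies. Unless the sentence names something else, read every energy as electronic energy at ωB97M-V/def2-TZVP on geometries from B3LYP-D3(BJ)/def2-SVP in the gas phase and every barrier as measured from the minimum at the reactant end of the path. Between the two ends of the path lies a reaction energy of -8.7 kcal/mol between the minima at the two ends of the path, in electronic energy at ωB97M-V/def2-TZVP//B3LYP-D3(BJ)/def2-SVP in the gas phase. The climb comes out as a barrier of 37.3 kcal/mol above the minimum at the reactant end of the path, in electronic energy at ωB97M-V/def2-TZVP//B3LYP-D3(BJ)/def2-SVP in the gas phase. The blind forecast of 32.0 kcal/mol for the barrier in electronic energy above the minimum at the reactant end of the path at ωB97M-V/def2-TZVP//B3LYP-D3(BJ)/def2-SVP in the gas phase came out 5.3 kcal/mol too low.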